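What lay open to the forecaster were the structures, the bonds that change, the level, the medium and the question put, while every number of the calculation stayed hidden. The step in view is `C[Si](C)(C)[C@@H:3]1[C:2](=O)[CH:1]=[C:9]1c1ccoc1>>C[Si](C)(C)/[CH:3]=[C:9](\c1ccoc1)[CH:1]=[C:2]=O`. The step drawn here, read from left to right, is an electrocyclic ring opening of a cyclobutenone to a vinylketene.

The drawing can be read directly. The reactant holds a four-membered ring of C1, C2, C3 and C9. C2 carries the carbonyl oxygen, C3 carries a trimethylsilyl group and a hydrogen, and C9 carries a furan ring. C1 and C9 share the ring double bond. On going to the product, C2-C3 breaks and the ring is lost. C1-C9 drops to a single bond, C9-C3 rises to a double bond, and C2-C1 rises to a double bond, which leaves C1, C2 and the oxygen as a ketene unit.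

The forecaster started from the barrier that a parent four-membered ring of this type should have. Silicon on C3 should act as a good sigma donor and should ease the partly radical-like, electron-rich character expected at C3 as the bond breaks. The furan ring on C9 should conjugate with the new double bond to C3 and with the delocalised transition state. The forecaster concluded that these two effects would trim the barrier below the parent value. It judged that the step would be close to thermoneutral or mildly exothermic. The forecaster reasoned that this balance would keep the transition state central on the path. For the breaking bond, the forecaster expected a stretch to a length typical of such openings.

The geometry comes first. The optimised structures have a C2-C3 distance of 1.57 Å at the reactant end of the path and a C2-C3 distance of 2.13 Å at the transition state. The forecast of 2.10 Å for C2-C3 came out 0.03 Å too short, which counts as a hit.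

The path itself is simple in outline: along the path the bonds change in one stage. By bond order is meant the Wiberg bond order in the IAO basis, by charge the IAO charge. The breaking bond appears as C2-C3 with a bond order of 0.42 at the transition state, and C2-C3 has made 57% of its change in bond order. Around the opening ring, the saddle point has C2-C1 with a bond order of 1.35, C9-C3 with a bond order of 1.28 and C1-C9 with a bond order of 1.35. As for where the saddle point lies along the path, the blind forecast that the transition state would be central holds: the saddle point is central.

Energies remain to be told. Unless something else is named, an energy here is an electronic energy at B3LYP-D3(BJ)/def2-SVP in the gas phase, and a barrier is counted from the reactant at its lowest located minimum. For the overall step, the calculation places a reaction energy of 2.5 kcal/mol in electronic energy between the separate, relaxed molecules of the two sides at B3LYP-D3(BJ)/def2-SVP in the gas phase. The climb to the saddle point comes out as a 25.6 kcal/mol barrier in electronic energy above the reactant at its lowest located minimum at B3LYP-D3(BJ)/def2-SVP in the gas phase. The blind forecast of 23.0 kcal/mol for the barrier in electronic energy above the reactant at its lowest located minimum at B3LYP-D3(BJ)/def2-SVP in the gas phase came out 2.6 kcal/mol too low.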